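On the left of our board stand two separate molecules, an alkene with a methyl group on one end of its double bond, and a peracid whose acetyl carbon carries the hydroperoxy group: `C[CH:1]=[CH2:6].C[C:5](=O)[O:7]O>>C[C:5](=O)[CH:1](C)[CH2:6][O:7]O`. In the product the acetyl group and the hydroperoxy group sit on neighbouring carbons. C5-C1 forms, O7-C6 forms, C5-O7 breaks, and the reacting atoms close a ring of four atoms at the transition state. For the alkene and the peracid, where the path begins, the two partners lie side by side in one complex.

Bond by bond, the Wiberg order (IAO basis, at B3LYP-D3(BJ)/def2-SVP) at the reactant end of the path, then at the transition state, then at the product end: C5-C1 0.00, 0.48, 0.96; O7-C6 0.00, 0.33, 0.98; C5-O7 1.09, 0.62, 0.00; C1-C6 1.97, 1.33, 0.96.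

C5 is the carbonyl carbon of the acetyl group and C1 is the alkene carbon that bears the methyl group, while O7 is the peroxy oxygen bound to that carbonyl carbon; of the bonds that form or break, C5-C1, which forms, has come furthest at the transition state, 50% of its change in bond order, and O7-C6, which forms, least, 33%. A synchronicity of 1 would mean that the bonds that form or break (C5-C1, O7-C6 and C5-O7) have all gone through the same share of their change in bond order at the transition state; it is 0.89, and the bonds that only change their order are not counted in it.

Again reactant end, transition state, product end of the path: the labelled atoms' IAO charges, at B3LYP-D3(BJ)/def2-SVP, in e: C5 0.52, 0.46, 0.40; O7 -0.16, -0.24, -0.23; C6 -0.31, -0.06, -0.02; C1 -0.10, -0.20, -0.16.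

C6 is the methylene end of the alkene, the carbon that meets the peroxy oxygen O7, and among the labelled atoms C6 has become more positive by 0.25 e on the way to the transition state, more than any other. Most of the shift in charge on the labelled atoms is done by the transition state. The Wiberg orders of an atom's own changing bonds, summed at the reactant end of the path, then at the transition state, then at the product end: C6 (O7-C6 and C1-C6): 1.97, 1.66, 1.94, with its lowest value at the transition state.

For the acetyl group and the hydroperoxy group to add across the alkene through this ring, we write down what the calculation gives, a barrier in electronic energy above the separated molecules at ωB97M-V/def2-TZVP//B3LYP-D3(BJ)/def2-SVP in the gas phase that comes to 52.9 kcal/mol.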